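`Fc1c(F)c(F)c(C(c2c(F)c(F)c(F)c(F)c2F)[S@@H+:5][SiH2-:4])c(F)c1F>>Fc1c(F)c(F)c(C(c2c(F)c(F)c(F)c(F)c2F)[S:5][SiH3:4])c(F)c1F`

`CCC(CC)[S@@H+:5][SiH2-:4]>>CCC(CC)[S:5][SiH3:4]`

Read from left to right, both reactions drawn here are of one class: each is a shift of a hydrogen from sulfur to silicon in the Lewis adduct of a silylene with a single thiol molecule, the second half of the insertion into the S-H bond, computed in the gas phase.

Common to both members is the reacting core. S5 is a three-bonded sulfur with a formal plus charge, holding H5, Si4 and one carbon. Si4 has a formal minus charge and carries two hydrogens of its own, and its third bond goes to S5. For the pentafluorophenyl member and the ethyl member alike, Si4-H5 forms and S5-H5 breaks, in the same step. Note to self: Si4-S5 is a single line on both sides of the arrow, so the drawing shows no change there.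

Now the one difference. In both members the carbon on S5 bears one hydrogen and two identical substituents. This carbon has no label and none of its drawn bonds changes. It sits right next to S5, the atom whose bond to H5 breaks. In the pentafluorophenyl member its two substituents are pentafluorophenyl rings: six-membered carbon rings with fluorine on five ring atoms, the sixth ring atom being bound to that carbon. In the ethyl member they are two ethyl groups. The varied groups therefore stand one atom removed from S5, on its neighbour.

The products are neutral as drawn, with the formal charges gone. S5 has two bonds, one to that carbon and one to Si4. Si4 has three hydrogens, the former H5 among them.

A barrier means, for both members, the height above the reactant at its lowest located minimum; the numbers compared are electronic energies at B3LYP-D3(BJ)/def2-SVP; two barriers that lie 1.0 kcal/mol or less apart count as too close to call; no structure is optimised anew in the solvent model: the geometries are the gas-phase ones.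

In the gas phase the calculation gives 15.2 kcal/mol for the pentafluorophenyl member and 16.3 kcal/mol for the ethyl member; between the two lies a gap of 1.1 kcal/mol, the pentafluorophenyl member being the lower.

For the pentafluorophenyl member the barrier in a conductor-like polarizable continuum model of toluene is 17.2 kcal/mol, for the ethyl member it is 18.6 kcal/mol, a gap of 1.4 kcal/mol with the pentafluorophenyl member as the lower.

Going from the gas phase to the conductor-like model of toluene, the barrier of the pentafluorophenyl member moves by +2.0 kcal/mol, that of the ethyl member by +2.3 kcal/mol; the gap, the ethyl member's barrier less the pentafluorophenyl member's, goes from +1.1 kcal/mol to +1.4 kcal/mol: a move of 0.3 kcal/mol.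

Across 123 counted pairs of 117 reactions in this class, a gap moves by 0.2 kcal/mol in the median where a barrier moves by 2.1 kcal/mol (sizes alone), and by 0.4 kcal/mol or less in eight pairs of ten; the order that is called in the gas phase, in 50 pairs, stands in the conductor-like model of toluene in 43, is turned round in none and is too close to call in 7; this pair is one of those counted.

As for a further pair of this class, the gap in the conductor-like model of toluene is usually found within 0.4 kcal/mol of the gap in the gas phase; the barriers themselves move at least twice as far: 2.1 kcal/mol in the median against 0.2 kcal/mol; the 0.4 kcal/mol comes from the spread of the gaps' moves and says nothing of the error of the continuum model.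

Here the gap moves by 0.3 kcal/mol, which is within the allowance of 0.4 kcal/mol; the order of the two holds, with the pentafluorophenyl member the lower in the gas phase as in the conductor-like model of toluene.

How often such an estimate holds was counted on some computed cases of the class; for further cases it may hold less often.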